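What can be read off the drawing, before any energy is asked for? The first member is `F/[CH:2]=[CH:9]/[CH:1]=[CH2:6].CN(C)C(=O)C[CH:3]=[O:5]>>CN(C)C(=O)C[C@@H:3]1[C@H:2](F)[CH:9]=[CH:1][CH2:6][O:5]1`. Fluorine stands on C2, one end of the diene `[CH2:6]=[CH:1]/[CH:9]=[CH:2]/F`, and C6 at the other end is a methylene end. The aldehyde carbon C3 carries a methylene, and that methylene carries the dimethylcarbamoyl group. The second member keeps the diene and takes `[O:5]=[CH:3]Cc1c(F)c(F)c(F)c(F)c1F`, where the methylene carries a pentafluorophenyl group instead. The changed group therefore stands on no atom that gains a bond: one carbon lies between it and C3. Two bonds form, C2-C3 and C6-O5, so a ring of six atoms closes through C3, C2, C9, C1, C6 and O5.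

Two things have to be known. Does a change at that distance reach the barrier at all? And which of the new bonds does it touch? First the convention: unless something else is named, barriers are counted from the separated molecules and given in electronic energy, in the gas phase, at ωB97M-V/def2-TZVP//B3LYP-D3(BJ)/def2-SVP. In the calculation, from the dimethylcarbamoyl member to the pentafluorophenyl member the barrier in electronic energy above the separated molecules at ωB97M-V/def2-TZVP//B3LYP-D3(BJ)/def2-SVP in the gas phase goes up by 1.1 kcal/mol, from 23.8 kcal/mol to 24.9 kcal/mol. What does the level used for the geometries give? There, the barrier in electronic energy above the separated molecules at B3LYP-D3(BJ)/def2-SVP in the gas phase for the dimethylcarbamoyl member, 17.1 kcal/mol, is lower than that for the pentafluorophenyl member, 18.2 kcal/mol.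

A barrier alone leaves open what happens at the reacting atoms. For what comes next, bond orders are Wiberg bond orders in the IAO basis and charges are IAO charges, at B3LYP-D3(BJ)/def2-SVP. C3 is the atom that carries the methylene, so its new bond comes up for inspection now. How long is C2-C3 in each saddle point? In the optimised structures, C2-C3 at the transition state of the dimethylcarbamoyl member, 1.98 Å, is shorter than that bond at the transition state of the pentafluorophenyl member, 2.04 Å. And the new bond at oxygen? Here, C6-O5 at the transition state of the pentafluorophenyl member, 2.02 Å, is shorter than that bond at the transition state of the dimethylcarbamoyl member, 2.09 Å. Which new bond has come further in the dimethylcarbamoyl member? The computed answer is that at the transition state of the dimethylcarbamoyl member, C2-C3 is further along than C6-O5. Where on the path do the two saddle points stand? The calculation places them plainly: the transition state is central in both members.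

What about charge on the reacting atoms? On oxygen, the charge on O5 at the transition state of the dimethylcarbamoyl member, -0.47 e, is more negative than that at the transition state of the pentafluorophenyl member, -0.43 e. On the carbons, the two members are about the same in the charge on C2, the charge on C6 and the charge on C3, all at the transition state. Where does the step end? Computed for the two products, the reaction energy in electronic energy between the separate, relaxed molecules of the two sides at ωB97M-V/def2-TZVP//B3LYP-D3(BJ)/def2-SVP in the gas phase for the dimethylcarbamoyl member, -30.2 kcal/mol, is lower than that for the pentafluorophenyl member, -27.9 kcal/mol.

Does the C6-O5 distance at the transition state go with the barrier in this pair?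

In this pair the lower barrier in electronic energy above the separated molecules at ωB97M-V/def2-TZVP//B3LYP-D3(BJ)/def2-SVP in the gas phase goes with the longer C6-O5 distance at the transition state.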